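`[CH2:1]=[CH:7][CH:3]=[CH2:4].CS(=O)(=O)/[CH:5]=[CH:9]/C>>CS(=O)(=O)[C@@H:5]1[CH2:4][CH:3]=[CH:7][CH2:1][C@H:9]1C`

`CO/[CH:4]=[CH:3]/[CH:7]=[CH2:1].CS(=O)(=O)/[CH:5]=[CH:9]/C>>CO[C@@H:4]1[CH:3]=[CH:7][CH2:1][C@H:9](C)[C@H:5]1S(C)(=O)=O`

As drawn, from left to right, either reaction is a Diels-Alder reaction.

Same in both: one partner is the trans alkene with a methylsulfonyl group on C5 and a methyl group on C9, and the other is a four-carbon diene with double bonds at C1-C7 and C3-C4, joined through C7-C3. Note to self on the bonds, same for both: two new bonds form, C1-C9 and C4-C5. Nothing breaks outright. C1-C7 and C3-C4 each drop to a single bond, C7-C3 rises to a double bond, and C9-C5 drops to a single bond.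

The one change sits on C4. In the hydrogen member the diene is plain butadiene, with C4 a methylene end. In the methoxy member a methoxy group replaces one of those hydrogens, trans to C7 as drawn. That puts the varied group directly on a reacting atom, the one that takes on the new bond to C5.

Products: each is a cyclohexene, a six-membered carbon ring with its double bond at C7-C3, methylsulfonyl on C5 and methyl on C9. The hydrogen member's ring has a methylene at C4; the methoxy member's ring carries the methoxy group there.

A gap is called only where it is larger than 1.0 kcal/mol; each structure is the one optimised in the gas phase, and the solvent model is laid on it by a single point; electronic energy and the level B3LYP-D3(BJ)/def2-SVP hold for every barrier here; both members' barriers are counted from the separated molecules.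

The hydrogen member's barrier stands at 9.5 kcal/mol and the methoxy member's at 5.7 kcal/mol in the gas phase; between the two lies a gap of 3.8 kcal/mol, the methoxy member being the lower.

The hydrogen member comes to a barrier of 10.8 kcal/mol in a conductor-like polarizable continuum model of toluene, the methoxy member to one of 8.2 kcal/mol; between the two lies a gap of 2.6 kcal/mol, the methoxy member being the lower.

Between the gas phase and the conductor-like model of toluene the two barriers move by +1.3 kcal/mol (the hydrogen member) and +2.5 kcal/mol (the methoxy member); the gap, the methoxy member's barrier less the hydrogen member's, goes from -3.8 kcal/mol to -2.6 kcal/mol: a move of 1.2 kcal/mol.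

With 3,493 pairs of 3,736 reactions of this class counted, a barrier's move has a median size of 0.4 kcal/mol, a gap's move one of 0.2 kcal/mol, and eight of ten gaps move by no more than 0.5 kcal/mol; the order that is called in the gas phase, in 2,041 pairs, stands in the conductor-like model of toluene in 1,891, is turned round in none and is too close to call in 150; the count holds this pair too.

When a further pair of the class is taken up, carry the gap over from the gas phase to the conductor-like model of toluene unchanged and allow 0.5 kcal/mol, which covers eight cases of ten; the barriers themselves move at least twice as far: 0.4 kcal/mol in the median against 0.2 kcal/mol; what is counted is how the change of medium carries through a pair, not the error of the continuum model.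

Worked on this pair: a move of 1.2 kcal/mol, beyond the 0.5 kcal/mol that eight of ten keep; and the order stands: the lower barrier is the methoxy member's in the gas phase and in the conductor-like model of toluene.

How often such an estimate holds was counted on some computed cases of the class; for further cases it may hold less often.

B3LYP-D3(BJ)/def2-SVP puts the gas-phase barriers too low: on the same geometries ωB97M-V/def2-TZVP gives 18.0 kcal/mol for the hydrogen member and 16.5 kcal/mol for the methoxy member. In toluene, by the same solvent shifts as above, they become 19.3 kcal/mol for the hydrogen member and 19.0 kcal/mol for the methoxy member, so there the two barriers are too close to rank.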